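How high is the barrier for `[CH:8]#[N+:9][CH2-:4].C[C:5](CC#N)=[CH2:3]>>C[C@@:5]1(CC#N)[CH2:4][N:9]=[CH:8][CH2:3]1`, and what do the two new bonds look like at the transition state?

The forecaster's first thought on seeing these structures would be of a strongly nucleophilic dipole facing an unconjugated alkene. Before following that thought any further, let us put names to what is on the page, so that you can read the drawing for yourself.

The step drawn here, read from left to right, is a 1,3-dipolar cycloaddition of a nitrile ylide to an alkene.

Partner A is `[CH:8]#[N+:9][CH2-:4]`, which bears C4, C8 and N9, and partner B is `[CH2:3]=[C:5](C)CC#N`, which bears C3 and C5.

In the drawing, C5 carries a methyl group and a cyanomethyl group, and C3 is an unsubstituted methylene. Two bonds must form, C8-C3 and C4-C5, and the C3-C5 double bond drops to a single bond, while the C8-N9 triple bond drops to a double bond. The product `C[C@]1(CC#N)CC=NC1` is a five-membered ring holding one nitrogen and one carbon-nitrogen double bond.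

Now back to the forecaster, who had nothing but this drawing to go on. The forecaster reasoned that the dipole would give electron density to the alkene. It reasoned that C8 could accept density in-plane as the dipole bends. C3 was thought to be the open end of the alkene. Attack on C5 should be hindered by its two groups and should keep C4-C5 long at the saddle point. The forecaster judged the cyanomethyl group too insulated by its methylene to change this picture. C8-C3 would then be the shorter of the two forming bonds.

The energy came next in that reasoning. The forecaster reasoned that a dipole high in energy and easily distorted should face a low intrinsic barrier. It thought the substitution at C5 would add to that cost. The forecaster argued that two new sigma bonds and a stable cyclic imine would make the step exothermic, so the transition state should sit early with both forming bonds still long.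

Keep those expectations in mind, and let us take the calculation one question at a time, the way we would at the blackboard. The path itself comes before any detail of it: the path runs in one stage.

How long are the forming bonds at the saddle point? The optimised structure has a C8-C3 distance of 2.38 Å at the transition state, and the forecast of 2.15 Å for C8-C3 proved 0.23 Å too short. The other forming bond stands at a C4-C5 distance of 2.51 Å. The forecast of 2.45 Å for C4-C5 proved 0.06 Å too short, which counts as a hit. Set the two side by side and you can read that C8-C3 at the transition state, 2.38 Å, is shorter than C4-C5, 2.51 Å. For comparison, the path ends at a C8-C3 distance of 1.51 Å at the product end of the path and a C4-C5 distance of 1.56 Å.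

Next comes the energy, and here you need to know what the numbers refer to: unless something else is named, an energy here is an electronic energy at ωB97M-V/def2-TZVP on geometries from B3LYP-D3(BJ)/def2-SVP in the gas phase and a barrier is counted from the complex of the two partners. For the step as a whole, the calculation arrives at a reaction energy of -72.4 kcal/mol between the minima at the two ends of the path, in electronic energy at ωB97M-V/def2-TZVP//B3LYP-D3(BJ)/def2-SVP in the gas phase. The climb to the saddle point comes out as a barrier of 13.7 kcal/mol above the complex of the two partners, in electronic energy at ωB97M-V/def2-TZVP//B3LYP-D3(BJ)/def2-SVP in the gas phase. The blind forecast of 9.0 kcal/mol for the barrier in electronic energy above the complex of the two partners at ωB97M-V/def2-TZVP//B3LYP-D3(BJ)/def2-SVP in the gas phase proved 4.7 kcal/mol too low.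

What about the orbitals of the two partners? Partner A has the HOMO of partner A at -5.8 eV at B3LYP-D3(BJ)/def2-SVP and the LUMO of partner A at -0.4 eV at B3LYP-D3(BJ)/def2-SVP. Partner B has the HOMO of partner B at -7.5 eV at B3LYP-D3(BJ)/def2-SVP and the LUMO of partner B at -0.3 eV at B3LYP-D3(BJ)/def2-SVP. Put the two pairs across from each other: the gap from the HOMO of partner A to the LUMO of partner B at B3LYP-D3(BJ)/def2-SVP, 5.5 eV, is smaller than the gap from the HOMO of partner B to the LUMO of partner A at B3LYP-D3(BJ)/def2-SVP, 7.0 eV.

To go on to charges and bonds, we need one definition: by bond order is meant the Wiberg bond order in the IAO basis, by charge the IAO charge, at B3LYP-D3(BJ)/def2-SVP. How is the charge shared out at the saddle point? Partner A has given up 0.10 e of charge at the transition state, and partner B has taken up 0.10 e of charge at the transition state. Look at one end of the ylide: C8 goes from a charge of -0.21 e on C8 at the reactant end of the path to a charge of -0.10 e on C8 at the transition state. At the other end, C4 goes from a charge of -0.28 e on C4 at the reactant end of the path to a charge of -0.24 e on C4 at the transition state.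

Finally, take the bonds themselves, since distances alone do not tell you exactly how much bonding is there. The saddle point carries C8-C3 with a bond order of 0.27 and C4-C5 with a bond order of 0.23. Placed next to each other, the bond order of C8-C3 at the transition state, 0.27, and that of C4-C5, 0.23, are about the same. Inside the old framework, the calculation has C3-C5 with a bond order of 1.65 at the transition state and N9-C4 with a bond order of 1.45. Now ask how far each forming bond has travelled. C8-C3 has covered 26% of the way to its product bond order, and C4-C5 has covered 24% of the way to its product bond order. At the transition state, C8-C3 and C4-C5 are about equally far along. The two forming bonds have made 25% of their change in bond order on average at the transition state.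

The blind forecast that the transition state would be early holds: the transition state is early.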